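For the step `CC(=O)O/[CH:7]=[CH:3]\[CH:6]=[CH2:8].CCOC(=O)[C:1]#[CH:5]>>CCOC(=O)[C:1]1=[CH:5][CH2:8][CH:6]=[CH:3][C@H:7]1OC(C)=O`, how high is the barrier, and how far does that figure depend on the kind of energy and the level of theory chosen? Two bonds form, C8-C5 and C7-C1, and they close a six-membered ring carrying the ester group on C1 and the acyloxy group on C7. Within that ring C6-C3 rises to a double bond, C8-C6 and C3-C7 each drop to a single bond, and C5-C1 drops to a double bond. As drawn, from left to right, this step is a Diels-Alder reaction with an alkyne as the dienophile. Turning an acyl group about its bond to the alkyne carbon can give more than one saddle point, and only one of them is given here, so its barrier is not shown to be the lowest; in a check of twelve reactions of ester and ketone alkynes (b3lyp-d3bj with def2-svp, three starts each, one group turned) two or three were found, the next about as high as the lowest on ten.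

Two things stay open. How high does the saddle point stand above the two separated molecules? And what becomes of that height when the kind of energy or the level of theory changes? What follows is electronic energy at ωB97M-V/def2-TZVP on geometries from B3LYP-D3(BJ)/def2-SVP in the gas phase, with each barrier counted from the separated molecules, wherever nothing else is named. The starting figure is a barrier that comes to 22.9 kcal/mol above the separated molecules, in electronic energy at ωB97M-V/def2-TZVP//B3LYP-D3(BJ)/def2-SVP in the gas phase. With the zero-point term included, the figure becomes a barrier that comes to 24.2 kcal/mol above the separated molecules, in electronic energy with zero-point energy at ωB97M-V/def2-TZVP//B3LYP-D3(BJ)/def2-SVP in the gas phase. The next kind of energy, enthalpy, gives a barrier that comes to 23.5 kcal/mol above the separated molecules, in enthalpy at ωB97M-V/def2-TZVP//B3LYP-D3(BJ)/def2-SVP in the gas phase. Free energy then brings a barrier that comes to 38.5 kcal/mol above the separated molecules, in free energy (harmonic, 1 atm) at ωB97M-V/def2-TZVP//B3LYP-D3(BJ)/def2-SVP in the gas phase. A different treatment of the low modes gives a barrier that comes to 38.8 kcal/mol above the separated molecules, in free energy (low modes after Grimme, 1 atm) at ωB97M-V/def2-TZVP//B3LYP-D3(BJ)/def2-SVP in the gas phase. The standard state of a free energy is the reference at which each species is taken to be present, a fixed pressure for a gas and a fixed concentration for a dissolved species. Changing that reference from pressure to concentration gives a barrier that comes to 36.6 kcal/mol above the separated molecules, in free energy (harmonic, 1 M) at ωB97M-V/def2-TZVP//B3LYP-D3(BJ)/def2-SVP in the gas phase, and beside it stands a barrier that comes to 36.9 kcal/mol above the separated molecules, in free energy (low modes after Grimme, 1 M) at ωB97M-V/def2-TZVP//B3LYP-D3(BJ)/def2-SVP in the gas phase. At the level of the geometries themselves, going from electronic energy to free energy (low modes after Grimme, 1 M) at B3LYP-D3(BJ)/def2-SVP in the gas phase raises the barrier, counted from the separated molecules, by 14.0 kcal/mol.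

What does the same saddle point give at other levels, back in electronic energy? On the geometries optimised at B3LYP-D3(BJ)/def2-SVP, the saddle point's and those of the minima on both sides, the barrier in electronic energy above the separated molecules in the gas phase comes to 11.2 kcal/mol at B3LYP-D3(BJ)/def2-SVP, 21.6 kcal/mol at M06-2X/def2-TZVP, 14.4 kcal/mol at PBE0-D3(BJ)/def2-TZVP and 22.9 kcal/mol at ωB97M-V/def2-TZVP. Against the level of the geometries, going from B3LYP-D3(BJ)/def2-SVP to M06-2X/def2-TZVP//B3LYP-D3(BJ)/def2-SVP, in electronic energy in the gas phase, raises the barrier, counted from the separated molecules, by 10.4 kcal/mol. In the same comparison, going from B3LYP-D3(BJ)/def2-SVP to PBE0-D3(BJ)/def2-TZVP//B3LYP-D3(BJ)/def2-SVP, in electronic energy in the gas phase, raises the barrier, counted from the separated molecules, by 3.2 kcal/mol.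

Where does the step lead? The step has a -66.2 kcal/mol reaction energy between the minima at the two ends of the path, in electronic energy at ωB97M-V/def2-TZVP//B3LYP-D3(BJ)/def2-SVP in the gas phase. The geometries' own level gives a -64.7 kcal/mol reaction energy between the minima at the two ends of the path, in electronic energy at B3LYP-D3(BJ)/def2-SVP in the gas phase.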